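As drawn in `O=c1o[cH:7][cH:9][cH:8][c:1]1Cl.CS[C:3]#[CH:4]>>CS[C:3]1=[CH:4][C@@H:7]2OC(=O)[C@@:1]1(Cl)[CH:8]=[CH:9]2`, chlorine sits on C1, which is also bonded to the ring carbonyl carbon and to C8. The ring oxygen sits on C7, which also bears a hydrogen and is joined to C9. On the alkyne, a methylthio group sits on C3 and a hydrogen on C4. The step drawn here, read from left to right, is a Diels-Alder reaction of a 2-pyrone with an alkyne. Two bonds form, C1-C3 and C7-C4. C3-C4 drops to a double bond, C8-C9 rises to a double bond, and C1-C8 and C9-C7 drop to single bonds.

The forecaster reasoned that the ester group and the chlorine would draw density out of the diene. It reasoned that the methylthio group would act as a donor on the alkyne, and that the sulfur-bearing C3 would pair well with the chlorine-bearing C1. The forecaster expected this pairing to lower the barrier somewhat. The forecaster expected the lost cyclic delocalization of the pyrone and the stiff alkyne to work against that lowering. The forecaster reasoned that turning two pi bonds into two sigma bonds should be strongly favourable in itself. It expected the lost delocalization and the new bicyclic lactone bridge to take back a large part of that gain. The forecaster expected a clearly favourable step with no dramatic release of energy.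

The first question is the height of the barrier. Energies are given in electronic energy at ωB97M-V/def2-TZVP//B3LYP-D3(BJ)/def2-SVP in the gas phase, unless something else is named, and a barrier is counted from the separated molecules. The calculation gives a barrier of 21.0 kcal/mol in electronic energy above the separated molecules at ωB97M-V/def2-TZVP//B3LYP-D3(BJ)/def2-SVP in the gas phase. The blind forecast of 27.0 kcal/mol for the barrier in electronic energy above the separated molecules at ωB97M-V/def2-TZVP//B3LYP-D3(BJ)/def2-SVP in the gas phase was 6.0 kcal/mol too high.

Vibrational terms enter next, with a barrier of 21.9 kcal/mol in electronic energy with zero-point energy above the separated molecules at ωB97M-V/def2-TZVP//B3LYP-D3(BJ)/def2-SVP in the gas phase. The following kind of energy carries a barrier of 21.4 kcal/mol in enthalpy above the separated molecules at ωB97M-V/def2-TZVP//B3LYP-D3(BJ)/def2-SVP in the gas phase. Going from electronic energy to free energy (harmonic, 1 atm) at B3LYP-D3(BJ)/def2-SVP in the gas phase raises the barrier, counted from the separated molecules, by 14.1 kcal/mol. The saddle point then stands at a barrier of 35.1 kcal/mol in free energy (harmonic, 1 atm) above the separated molecules at ωB97M-V/def2-TZVP//B3LYP-D3(BJ)/def2-SVP in the gas phase. A separate treatment of the soft vibrations yields a barrier of 35.5 kcal/mol in free energy (low modes after Grimme, 1 atm) above the separated molecules at ωB97M-V/def2-TZVP//B3LYP-D3(BJ)/def2-SVP in the gas phase. The standard state of a free energy names the concentration or pressure to which each species is referred, and for dissolved species it is a fixed molar concentration in place of a fixed gas pressure. Referred to that state, the step has a barrier of 33.2 kcal/mol in free energy (harmonic, 1 M) above the separated molecules at ωB97M-V/def2-TZVP//B3LYP-D3(BJ)/def2-SVP in the gas phase. The soft-mode variant comes to a barrier of 33.6 kcal/mol in free energy (low modes after Grimme, 1 M) above the separated molecules at ωB97M-V/def2-TZVP//B3LYP-D3(BJ)/def2-SVP in the gas phase.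

The count can also start from the complex of the two partners. This zero gives a barrier of 27.2 kcal/mol in electronic energy above the complex of the two partners at ωB97M-V/def2-TZVP//B3LYP-D3(BJ)/def2-SVP in the gas phase. The corresponding climb on the free-energy scale is a barrier of 29.9 kcal/mol in free energy (harmonic, 1 atm) above the complex of the two partners at ωB97M-V/def2-TZVP//B3LYP-D3(BJ)/def2-SVP in the gas phase. Counted from the complex of the two partners the barrier in electronic energy at B3LYP-D3(BJ)/def2-SVP in the gas phase is 9.0 kcal/mol higher than counted from the separated molecules. The depth of the complex is no sharp number here: in a double-zeta basis close partners borrow each other's basis functions, and that lowers both the complex and the transition state by a few kcal/mol against the separated molecules.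

The step shows a reaction energy in electronic energy between the separate, relaxed molecules of the two sides at ωB97M-V/def2-TZVP//B3LYP-D3(BJ)/def2-SVP in the gas phase that comes to -37.4 kcal/mol. The blind forecast of -18.0 kcal/mol for the reaction energy in electronic energy between the separate, relaxed molecules of the two sides at ωB97M-V/def2-TZVP//B3LYP-D3(BJ)/def2-SVP in the gas phase was 19.4 kcal/mol too high. The path shows a reaction energy in electronic energy between the minima at the two ends of the path at ωB97M-V/def2-TZVP//B3LYP-D3(BJ)/def2-SVP in the gas phase that comes to -31.4 kcal/mol. The path also has a reaction energy in electronic energy between the minima at the two ends of the path at B3LYP-D3(BJ)/def2-SVP in the gas phase that comes to -27.1 kcal/mol.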